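`CCOC(=O)[C:1]1=[CH:7][C:8](=O)[C@H:4]1F>>CCOC(=O)/[C:1]([CH:7]=[C:8]=O)=[CH:4]/F`

`O=[C:8]1[CH:7]=[C:1](c2ccncc2)[C@@H:4]1F>>O=[C:8]=[CH:7]/[C:1](c1ccncc1)=[CH:4]\F`

One class holds both reactions shown: taken from left to right as drawn, either one is an electrocyclic ring opening of a cyclobutenone to a vinylketene.

Both reactions rework the same four carbon atoms. On the left-hand side of each stands a four-membered ring of C1, C7, C8 and C4, in which C8 carries the carbonyl oxygen, C4 carries a fluorine and a hydrogen, and C1 and C7 share a double bond. On the right-hand side of each stands an open chain with C8 at one end, bearing its oxygen, and C4 at the other, bearing its fluorine. C8-C4 breaks. C8-C7 rises to a double bond, which gives C8 one double bond to C7 and one to oxygen. C1-C4 rises to a double bond, and C7-C1 drops to a single bond. The one group that is changed stands on C1. In the ethoxycarbonyl member it is an ethoxycarbonyl group, attached through its carbonyl carbon. In the 4-pyridyl member it is a 4-pyridyl ring, attached through the ring carbon opposite the nitrogen. On both sides the group therefore sits on an atom whose bonds to C4 and C7 change. C1 is no end of C8-C4, the bond that breaks; C4, the end of that bond, is the neighbour of C1.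

A reaction energy is, for both members, the difference between the reactant and the product, each at its lowest located minimum, left-hand side subtracted from right-hand side; the same structures, those optimised at B3LYP-D3(BJ)/def2-SVP, are used at both levels; only the level changes; the reaction energies stay electronic and in the gas phase; two reaction energies within 1.0 kcal/mol of each other are too close to call; otherwise the more negative one is named as the lower.

At B3LYP-D3(BJ)/def2-SVP the reaction energy of the ethoxycarbonyl member is -14.3 kcal/mol and that of the 4-pyridyl member -3.7 kcal/mol; the difference comes to 10.6 kcal/mol, and the lower value belongs to the ethoxycarbonyl member.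

Taken at ωB97M-V/def2-TZVP, the reaction energy is -9.5 kcal/mol in the ethoxycarbonyl member's case and -1.3 kcal/mol in the 4-pyridyl member's: the ethoxycarbonyl member is lower in reaction energy by 8.2 kcal/mol.

The difference, the 4-pyridyl member's reaction energy less the ethoxycarbonyl member's, is itself a reaction energy: that of a formal exchange, the 4-pyridyl member's reaction run forwards and the ethoxycarbonyl member's run backwards.

The ethoxycarbonyl member's reaction energy shifts by +4.8 kcal/mol between B3LYP-D3(BJ)/def2-SVP and ωB97M-V/def2-TZVP; the 4-pyridyl member's shifts by +2.4 kcal/mol; the difference reads +10.6 kcal/mol at B3LYP-D3(BJ)/def2-SVP and +8.2 kcal/mol at ωB97M-V/def2-TZVP and so changes by 2.4 kcal/mol.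

The count for this class covers 350 pairs built from 307 reactions: by size, reaction energies shift by 2.2 kcal/mol in the median and differences change by 0.8 kcal/mol; eight in ten differences change by no more than 1.4 kcal/mol; ranking is possible at B3LYP-D3(BJ)/def2-SVP for 259 pairs: at ωB97M-V/def2-TZVP the ranking comes out the same in 214, opposite in none, too close to call in 45; this pair was itself counted.

For one more pair from the class, no correction is applied: the difference at B3LYP-D3(BJ)/def2-SVP is taken over at ωB97M-V/def2-TZVP, and eight times out of ten that misses by 1.4 kcal/mol or less; the ranking is kept in 214 of 259 ranked pairs; for a single reaction energy the median shift is 2.2 kcal/mol, two times the difference's 0.8 kcal/mol or more; the 1.4 kcal/mol reflects how the differences scatter, not how accurate either level is.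

This pair: a change of 2.4 kcal/mol in the difference, outside the 1.4 kcal/mol that covers eight pairs in ten; the ethoxycarbonyl member stays the lower member, at B3LYP-D3(BJ)/def2-SVP and at ωB97M-V/def2-TZVP.

How often such an estimate holds was counted on some computed cases of the class; for further cases it may hold less often.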